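`[H]/N=[C:1](/[OH:3])[C:9](C)=[C:2]=C`

What can be trusted before any calculation is the drawing, so start there. C1 is an imine carbon: it carries a double bond to nitrogen, the hydroxyl oxygen O3, and a single bond to C9. C9 carries a methyl group and is one end of an allene. Its double bond runs to C2, the central allene carbon, and C2 bears a terminal methylene by a further double bond. The whole change, as drawn, is `[H]/N=[C:1](/[OH:3])[C:9](C)=[C:2]=C>>[H]/N=[C:1]1\[C:2](=C)[C:9]1(C)[OH:3]`.

What does the drawing demand? On the right, C1, C2 and C9 make up a three-membered ring. C1 keeps its imine nitrogen, C2 keeps its methylene, and C9 now carries both the methyl group and the hydroxyl group. C1-C2 forms, C9-O3 forms and C1-O3 breaks, while C9-C2 drops to a single bond. So the hydroxyl group has to move from C1 to C9, and C1 has to take on C2 as a new neighbour.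

What would anyone guess from that alone? The forecaster reasoned that C2 should be the natural site for C1 to bond to. The forecaster assumed that the methyl group on C9 would help it accept positive or radical character as the oxygen bridged. The forecaster pictured the imine carbon leaning onto C2 with C1-C2 shortening well before the oxygen had transferred. The forecaster expected the oxygen to slide across the C1-C9 edge of the forming ring only then. The forecaster expected a single transition state but a path in two stages, ring closure and then hydroxyl shift. The forecaster judged that the transition state should sit near the middle of the path, with much ring closure done and oxygen migration incomplete. The forecaster reasoned that the barrier should reflect three demands: building a three-membered ring, rehybridizing an imine carbon and moving a hydroxyl group.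

That is reasoning from a drawing, and a test of it needs numbers with defined terms. Unless something else is named, an energy here is an electronic energy at B3LYP-D3(BJ)/def2-SVP in the gas phase, and a barrier is counted from the minimum at the reactant end of the path. For the bonds, bond orders are Wiberg bond orders in the IAO basis and charges are IAO charges.

The test begins on the way up the profile. What lengths and bond orders do C1-C2, C9-O3 and C1-O3 have at a point on that climb? At 26% of the stretch of the path in which the bonds change the electronic energy at B3LYP-D3(BJ)/def2-SVP in the gas phase is 73.5 kcal/mol above the minimum at the reactant end of the path, with C1-C2 at 2.33 Å (bond order 0.03), C9-O3 at 2.11 Å (0.09), C1-O3 at 1.85 Å (0.63).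

A sceptic's next demand is the location of the top of the profile. Where is it? The transition state lies at 53% of the stretch of the path in which the bonds change. The blind forecast that the transition state would be central holds: judged by how far the bond changes have come, the transition state is central.

What do the same three bonds look like at that saddle point? At 53% of the stretch of the path in which the bonds change the electronic energy at B3LYP-D3(BJ)/def2-SVP in the gas phase is 98.9 kcal/mol above the minimum at the reactant end of the path, with C1-C2 at 2.25 Å (bond order 0.13), C9-O3 at 1.76 Å (0.47), C1-O3 at 2.16 Å (0.19). The point at 53% of that stretch is not the path's end: its energy stands 63.6 kcal/mol above the minimum at the product end of the path. The calculation gives a reaction energy in electronic energy between the minima at the two ends of the path at B3LYP-D3(BJ)/def2-SVP in the gas phase that comes to 35.3 kcal/mol.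

How high is the saddle point, counted from the reactant minimum? The climb comes out as a 98.9 kcal/mol barrier in electronic energy above the minimum at the reactant end of the path at B3LYP-D3(BJ)/def2-SVP in the gas phase. Beside it stands a 99.8 kcal/mol barrier in electronic energy above the minimum at the reactant end of the path at ωB97M-V/def2-TZVP//B3LYP-D3(BJ)/def2-SVP in the gas phase. On the height, the blind forecast of 55.0 kcal/mol for the barrier in electronic energy above the minimum at the reactant end of the path at B3LYP-D3(BJ)/def2-SVP in the gas phase came out 43.9 kcal/mol too low.

That leaves the sequence. Which bond has moved furthest at the saddle point itself? At the transition state, C1-O3 is further along than C9-O3, and at the transition state, C1-C2 is less advanced than C9-O3.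

Do the bonds change together or one after the other along the whole stretch? A fair test asks for one comparable mark on each bond. C1-O3 reaches half of its change at 30% of the stretch of the path in which the bonds change, C9-O3 reaches half of its change at 53% of that stretch, and C1-C2 reaches half of its change at 75% of that stretch. Along the path C9-O3 lags behind C1-O3, and along the path C1-C2 lags behind C1-O3. The blind forecast that C1-C2 would change before C9-O3 along the path does not hold: along the path C9-O3 changes before C1-C2.

One question remains, the shape of the whole path. The forecast that the path would run in two stages does not hold: the path runs in one stage.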